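`C[C:5](=O)[N:9](N)[C:6](O)=[O:8]`

Let us start with the bonds. C5-O8 forms and N9-C5 breaks, and that is the whole of the drawn connectivity change. We write the starting compound `C[C:5](=O)[N:9](N)[C:6](O)=[O:8]` on the left of the board and `C[C:5](=O)[O:8]/[C:6](O)=[N:9]/N` on the right. In the starting compound N9 carries three things: the acetyl carbon C5, an amino group, and the carboxyl carbon C6. C6 in turn bears a hydroxyl group and the doubly bonded O8. In the product the acetyl group sits on O8. Along the way N9-C6 rises to a double bond, and C6-O8 drops to a single bond. So the acetyl group moves from nitrogen to oxygen across C6, while the amino group and the hydroxyl group stay where they are.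

What does the saddle point look like? The reacting atoms C5, N9, C6 and O8 form a ring of four atoms there. All structures along this path, the saddle point and the minima on both sides of it, were optimised at B3LYP-D3(BJ)/def2-SVP. Every other level we write down is a single point on those structures.

Now the open questions. How high is the climb for this acetyl shift? How does the number differ when these same structures are evaluated at each of the other levels? What does the dispersion term alone do to it?

Before any energy goes on the board we fix our convention: barriers are counted from the minimum at the reactant end of the path; unless something else is named they are given in electronic energy, in the gas phase, at B3LYP-D3(BJ)/def2-SVP.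

We take the barriers in one line, going through the levels by name: keeping the structures of the saddle point and of the minima on both sides as B3LYP-D3(BJ)/def2-SVP gave them, the barrier in electronic energy above the minimum at the reactant end of the path in the gas phase is 46.2 kcal/mol at B3LYP-D3(BJ)/def2-SVP, 45.6 kcal/mol at B3LYP/def2-SVP, 46.4 kcal/mol at M06-2X/def2-TZVP and 44.5 kcal/mol at ωB97M-V/def2-TZVP.

Next to the barriers we keep a separate corner for the energy of the step itself. At the geometry's own level the calculation gives a reaction energy of 28.8 kcal/mol in electronic energy between the minima at the two ends of the path at B3LYP-D3(BJ)/def2-SVP in the gas phase. With the dispersion term left out we write a reaction energy of 27.8 kcal/mol in electronic energy between the minima at the two ends of the path at B3LYP/def2-SVP//B3LYP-D3(BJ)/def2-SVP in the gas phase. The third entry is a reaction energy of 25.1 kcal/mol in electronic energy between the minima at the two ends of the path at M06-2X/def2-TZVP//B3LYP-D3(BJ)/def2-SVP in the gas phase. The fourth entry is a reaction energy of 25.3 kcal/mol in electronic energy between the minima at the two ends of the path at ωB97M-V/def2-TZVP//B3LYP-D3(BJ)/def2-SVP in the gas phase.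

Now the shifts in the barrier, in the same order of levels. For the dispersion term, at B3LYP-D3(BJ)/def2-SVP, in electronic energy, the D3(BJ) dispersion term moves the barrier, counted from the minimum at the reactant end of the path, by 0.7 kcal/mol, which counts as about the same. Then comes the next level by name: set against B3LYP-D3(BJ)/def2-SVP, M06-2X/def2-TZVP//B3LYP-D3(BJ)/def2-SVP moves the barrier, counted from the minimum at the reactant end of the path, by 0.2 kcal/mol, which counts as about the same, both in electronic energy in the gas phase. And to close the row, set against B3LYP-D3(BJ)/def2-SVP, ωB97M-V/def2-TZVP//B3LYP-D3(BJ)/def2-SVP lowers the barrier, counted from the minimum at the reactant end of the path, by 1.8 kcal/mol, both in electronic energy in the gas phase.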